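Notes to self on the cycloaddition of `CC(=O)/[CH:1]=[N+:2](/C)[O-:6]` with `O=C(C(F)(F)F)[CH:9]=[CH2:3]`, giving `CC(=O)[C@@H:1]1[N:2](C)[O:6][CH2:3][C@H:9]1C(=O)C(F)(F)F`.

Bond bookkeeping to start. C1-C9 forms and O6-C3 forms. C1-N2 drops to a single bond, and C9-C3 drops to a single bond as well. The two partners are open chains, and the product holds a ring made of C1, N2, O6, C3 and C9. In the starting nitrogen oxide, C1 carries the acetyl group, N2 carries a methyl group and a formal positive charge, and O6 carries the formal negative charge. In the alkene partner, C3 is the methylene end and C9 bears the trifluoroacetyl group. In the product both formal charges are gone, and the two carbonyl groups sit on neighbouring ring carbons, C1 and C9. At the saddle point the reacting atoms form a ring of five atoms, and the arrangement treated here is the endo one.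

Questions to carry along the path. How high is the climb? Where on the path does the transition state lie? Do the two new bonds close together or one after the other? And is there any stop on the way?

Conventions before any number: bond orders are Wiberg bond orders in the IAO basis, and barriers are counted from the complex of the two partners; unless something else is named they are given in electronic energy, in the gas phase, at B3LYP-D3(BJ)/def2-SVP.

Start at the reactant end and look at the two gaps that have to close, carbon to carbon and oxygen to carbon. In the computed path, at 3% of the stretch of the path in which the bonds change the electronic energy at B3LYP-D3(BJ)/def2-SVP in the gas phase is 2.0 kcal/mol above the complex of the two partners, with C1-C9 at 2.85 Å (bond order 0.04), O6-C3 at 2.37 Å (0.12).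

Next thing to look at is the top of the profile and the same two contacts there. The calculation finds that at 48% of that stretch the energy is 10.1 kcal/mol, with C1-C9 at 2.42 Å (bond order 0.23), O6-C3 at 1.76 Å (0.58). As for its position, judged by how far the bond changes have come, the transition state is central.

Now the height of the climb. The path's own level gives a barrier in electronic energy above the complex of the two partners at B3LYP-D3(BJ)/def2-SVP in the gas phase that comes to 10.1 kcal/mol. A single-point check on the same geometries yields a barrier in electronic energy above the complex of the two partners at ωB97M-V/def2-TZVP//B3LYP-D3(BJ)/def2-SVP in the gas phase that comes to 10.5 kcal/mol.

Which of the two new bonds has come further at the top? The bond orders say that at the transition state, C1-C9 is less advanced than O6-C3. To pin each bond to a place on the path: O6-C3 reaches half of its change at 42% of the stretch of the path in which the bonds change, and C1-C9 reaches half of its change at 70% of that stretch.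

Is there an intermediate between the two closures? By the computed profile, the path has a single stage.

Then the product end, where the thing to check is the pair of ring bonds in the new ring. There, at 97% of the stretch of the path in which the bonds change the electronic energy at B3LYP-D3(BJ)/def2-SVP in the gas phase is 7.7 kcal/mol below the complex of the two partners, with C1-C9 at 1.68 Å (bond order 0.83), O6-C3 at 1.45 Å (0.93).

That leaves the sequence question, for the whole run from reactant end to product end: along the path O6-C3 changes before C1-C9.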